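I start with what is drawn. The reactant is `COc1ccc(/[CH:8]=[CH:3]/[CH2:9][O:1][C:5]#[N:7])cc1`. A benzene ring carries a methoxy group at one end and an alkenyl chain opposite it. C8 is the alkene carbon attached to that ring. C3 is its alkene partner. C9 is a methylene carbon, and it holds O1. O1 carries the cyano carbon C5, and C5 ends in N7. That is a cyanate hanging on an allylic carbon.

Now the product, `COc1ccc([C@H:8]([CH:3]=[CH2:9])[N:7]=[C:5]=[O:1])cc1`. N7 is now on C8, the carbon next to the aryl ring. C9 has become a terminal methylene end of a vinyl group. O1 is the outer atom of an isocyanate group.

I list the changes. N7-C8 forms. O1-C9 breaks. C9-C3 rises to a double bond. C3-C8 drops to a single bond. C5-O1 rises to a double bond. The triple bond N7-C5 is drawn as a double bond in the product.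

I count the atoms involved: O1, C5, N7, C8, C3, C9. At the saddle point the reacting atoms form a ring of six atoms. Nothing leaves the molecule, nothing enters it.

How high is the saddle point above the cyanate? And how does that number depend on the level that evaluates it? I need a convention before any energy: what follows is electronic energy at B3LYP-D3(BJ)/def2-SVP in the gas phase wherever nothing else is named, with each barrier counted from the reactant at its lowest located minimum.

I take the geometry's own level to begin with. For the step, the optimised structures yield an 11.8 kcal/mol barrier in electronic energy above the reactant at its lowest located minimum at B3LYP-D3(BJ)/def2-SVP in the gas phase. Across the step I find a reaction energy of -25.1 kcal/mol in electronic energy between the separate, relaxed molecules of the two sides at B3LYP-D3(BJ)/def2-SVP in the gas phase.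

Next, single points on those geometries, beginning with the more compact of the two remaining basis sets. The calculation gives a 21.4 kcal/mol barrier in electronic energy above the reactant at its lowest located minimum at M06-2X/6-31G(d)//B3LYP-D3(BJ)/def2-SVP in the gas phase. As for the shift, set against B3LYP-D3(BJ)/def2-SVP, M06-2X/6-31G(d)//B3LYP-D3(BJ)/def2-SVP raises the barrier, counted from the reactant at its lowest located minimum, by 9.6 kcal/mol, both in electronic energy in the gas phase. The two sides are then separated by a reaction energy of -20.2 kcal/mol in electronic energy between the separate, relaxed molecules of the two sides at M06-2X/6-31G(d)//B3LYP-D3(BJ)/def2-SVP in the gas phase.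

Then the remaining level. Here the computed result is a 19.1 kcal/mol barrier in electronic energy above the reactant at its lowest located minimum at M06-2X/6-311+G(d,p)//B3LYP-D3(BJ)/def2-SVP in the gas phase. Between the two sides stands a reaction energy of -21.7 kcal/mol in electronic energy between the separate, relaxed molecules of the two sides at M06-2X/6-311+G(d,p)//B3LYP-D3(BJ)/def2-SVP in the gas phase. As for its shift, set against B3LYP-D3(BJ)/def2-SVP, M06-2X/6-311+G(d,p)//B3LYP-D3(BJ)/def2-SVP raises the barrier, counted from the reactant at its lowest located minimum, by 7.3 kcal/mol, both in electronic energy in the gas phase.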